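Start with what the forecaster had in front of it: the drawn structures, the list of bonds that change, and the method. It had no computed number at all. You have the same drawing now, `C[C:6](C(O)[C:2](N)=[O:5])([OH:1])[CH3:4]>>C[C:6](C(O)[C:2](N)([OH:5])[CH3:4])=[O:1]`. Read it with me. The reactant `C[C:6]([CH3:4])([OH:1])C(O)[C:2](N)=[O:5]` carries a tertiary alcohol at C6 and an amide at C2. The methyl carbon C4 sits on C6, and the hydroxyl hydrogen H1 sits on O1. In the product `C[C:6](=[O:1])C(O)[C:2]([CH3:4])(N)[OH:5]` the methyl group stands on C2 and the hydrogen on O5. So C4-C6 breaks and C4-C2 forms, while O1-H1 breaks and O5-H1 forms. C6-O1 rises to a double bond, and C2-O5 drops to a single bond.

What did the forecaster make of this? The forecaster reasoned that a methyl group should migrate poorly, since it would have no means of spreading out a partial negative charge. It reasoned further that no acid, base or solvent would be there to help the proton across. The amide was expected to give up its special stabilisation as C2 becomes tetrahedral. From all this the forecaster expected a very high barrier. The forecaster judged the alcohol and amide to be the more stable pair of groups, so it expected an uphill step with a late transition state. It pictured both partial bonds to C4 as long, and it guessed that the forming one would be a little shorter than the breaking one.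

Now to the optimised saddle point, where the reacting atoms form a ring of six atoms. Where is the methyl carbon? On the side of its new partner, the structure has C4-C2 measuring 2.26 Å at the transition state. The forecast of 2.15 Å for C4-C2 was 0.11 Å too short, which counts as a hit. On the side of the carbon it leaves, you find C4-C6 measuring 2.26 Å. As for that distance, the forecast of 2.25 Å for C4-C6 was 0.01 Å too short, which counts as a hit.

How high does the molecule have to go? A convention comes before the number: energies are given in electronic energy at ωB97M-V/def2-TZVP//B3LYP-D3(BJ)/def2-SVP in the gas phase, unless something else is named, and a barrier is counted from the minimum at the reactant end of the path. The climb comes out as a barrier in electronic energy above the minimum at the reactant end of the path at ωB97M-V/def2-TZVP//B3LYP-D3(BJ)/def2-SVP in the gas phase that comes to 77.6 kcal/mol. Set against this value, the blind forecast of 68.0 kcal/mol for the barrier in electronic energy above the minimum at the reactant end of the path at ωB97M-V/def2-TZVP//B3LYP-D3(BJ)/def2-SVP in the gas phase was 9.6 kcal/mol too low.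

One question is left: how far have the bonds come at the top? You need to know how that is counted: the bond orders are of Wiberg's kind, in the IAO basis and the charges are IAO charges, at B3LYP-D3(BJ)/def2-SVP. Counted so, on average the four forming and breaking bonds stand at 64% of their change in bond order at the transition state. On the position of the saddle point along the path, the blind forecast that the transition state would be late holds: this is a late transition state.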